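`CC(C)[C:9]1=[CH:5][C@@H:2]([B:6](C)C)[CH:4]=[CH:3]1`

At the reacting carbons the drawing places a dimethylboryl group and one hydrogen on C2, and one hydrogen on its ring neighbour C4: `CC(C)[C:9]1=[CH:5][C@@H:2]([B:6](C)C)[CH:4]=[CH:3]1>>CC(C)[C:9]1=[CH:3][C@H:4]([B:6](C)C)[CH:2]=[CH:5]1`. As drawn, from left to right, this step is a [1,5]-sigmatropic shift of a boryl group around a cyclopentadiene ring. The two sides of this step are mirror images of one molecule, which a drawing without stereo marks does not show: the step is degenerate. The reactant is a five-membered carbon ring with C2 as its one saturated member and with two double bonds, C9-C5 and C4-C3, linked by the single bond C3-C9. C2 is flanked by C5 and C4, and an isopropyl group stands on C9, the ring carbon bonded to both C5 and C3. The boron atom B6 has three bonds as drawn: to C2 and to two methyl groups. B6-C2 breaks and B6-C4 forms, at adjacent ring carbons. C4-C3 drops to a single bond and C9-C5 drops to a single bond. C3-C9 rises to a double bond and C2-C5 rises to a double bond. C4 now bears the dimethylboryl group and one hydrogen, and C2 bears one hydrogen. Gas phase, electronic energies, barriers from the reactant at its lowest located minimum; the geometries come from B3LYP-D3(BJ)/def2-SVP. The barrier of this step: 4.1 kcal/mol at M06-2X/def2-TZVP; 5.2 kcal/mol at ωB97M-V/def2-TZVP; the move, +1.1 kcal/mol. For that change the class's median is +0.9 kcal/mol over 92 steps computed alike; eight of ten lie between +0.1 kcal/mol and +1.4 kcal/mol; this step lies inside that span. For a next step computed alike, put the ωB97M-V/def2-TZVP barrier at the M06-2X/def2-TZVP barrier plus the class's median, allowance 0.8 kcal/mol: eight of ten or more of the counted steps lay inside. By themselves this step's two barriers differ by 1.1 kcal/mol; the sum comes to 5.0 kcal/mol with the median, 0.2 kcal/mol away: within the allowance. This step does not belong to the 92 steps counted.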